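What sits on the reacting atoms? The step as drawn is `O=C[C:2]([S:6][CH2:8][CH:4]=[CH2:7])=[CH2:1]>>O=C[C:2](=[S:6])[CH2:1][CH2:7][CH:4]=[CH2:8]`. C2 carries a formyl group, the sulfur S6 and, through a double bond, the methylene end C1. S6 carries the allyl chain: its methylene C8 is bonded to sulfur, C4 stands in the middle and the terminal methylene C7 lies at the far end.

As drawn, from left to right, this step is a Claisen-type [3,3]-sigmatropic rearrangement of an allyl vinyl or allyl aryl ether, sulfide or amine.

What has to change? C1-C7 forms and S6-C8 breaks. C2-S6 rises to a double bond and C1-C2 drops to a single bond. C8-C4 rises to a double bond and C4-C7 drops to a single bond. The reacting atoms form a ring of six atoms at the transition state, and its shape is a boat.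

What should the climb cost? The forecaster reasoned that a boat should pay a penalty against a chair. The forecaster argued that the formyl group on C2 should draw electron density from the C1-C2 double bond, and that this should lower the barrier somewhat. And where should the step end? The forecaster judged the carbon-sulfur bond that breaks to be weak and the new carbon-carbon bond to be strong. It reasoned that the new carbon-sulfur double bond should give less driving force than a carbon-oxygen double bond would. Conjugation of that double bond with the aldehyde should help, and the forecaster concluded that the step should run downhill.

These claims need numbers, and the numbers need a convention. For all that comes next, barriers are counted from the reactant at its lowest located minimum; unless something else is named they are given in electronic energy, in the gas phase, at ωB97M-V/def2-TZVP//B3LYP-D3(BJ)/def2-SVP. The calculation arrives at a barrier of 30.6 kcal/mol in electronic energy above the reactant at its lowest located minimum at ωB97M-V/def2-TZVP//B3LYP-D3(BJ)/def2-SVP in the gas phase. The blind forecast of 30.0 kcal/mol for the barrier in electronic energy above the reactant at its lowest located minimum at ωB97M-V/def2-TZVP//B3LYP-D3(BJ)/def2-SVP in the gas phase came out 0.6 kcal/mol too low, which counts as a hit.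

Is that starting point the only one to ask about? The minimum at the reactant end of the path offers another, and from it the count comes to a barrier of 27.9 kcal/mol in electronic energy above the minimum at the reactant end of the path at ωB97M-V/def2-TZVP//B3LYP-D3(BJ)/def2-SVP in the gas phase.

What does the choice of method do to the number? Keeping the structures of the saddle point and of the minima on both sides as B3LYP-D3(BJ)/def2-SVP gave them, the barrier in electronic energy above the reactant at its lowest located minimum in the gas phase is 23.3 kcal/mol at B3LYP-D3(BJ)/def2-SVP, 24.0 kcal/mol at B3LYP/6-31G(d), 25.7 kcal/mol at PBE0-D3(BJ)/def2-TZVP, 29.3 kcal/mol at ωB97X-D/6-311+G(d,p) and 30.6 kcal/mol at ωB97M-V/def2-TZVP. How large is each shift against the geometry's own method? In electronic energy in the gas phase, the change from B3LYP-D3(BJ)/def2-SVP to B3LYP/6-31G(d)//B3LYP-D3(BJ)/def2-SVP moves the barrier, counted from the reactant at its lowest located minimum, by 0.7 kcal/mol, which counts as about the same. Then, in electronic energy in the gas phase, the change from B3LYP-D3(BJ)/def2-SVP to PBE0-D3(BJ)/def2-TZVP//B3LYP-D3(BJ)/def2-SVP raises the barrier, counted from the reactant at its lowest located minimum, by 2.4 kcal/mol. Then, in electronic energy in the gas phase, the change from B3LYP-D3(BJ)/def2-SVP to ωB97X-D/6-311+G(d,p)//B3LYP-D3(BJ)/def2-SVP raises the barrier, counted from the reactant at its lowest located minimum, by 6.0 kcal/mol.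

And what does a continuum medium do? Going from the gas phase to a conductor-like polarizable continuum model of toluene at B3LYP-D3(BJ)/def2-SVP, in electronic energy, moves the barrier, counted from the reactant at its lowest located minimum, by 0.6 kcal/mol, which counts as about the same. Going from the gas phase to the SMD (solvation model based on density) continuum model of toluene at B3LYP-D3(BJ)/def2-SVP, in electronic energy, lowers the barrier, counted from the reactant at its lowest located minimum, by 1.2 kcal/mol. Going from the gas phase to the SMD (solvation model based on density) continuum model of acetonitrile at B3LYP-D3(BJ)/def2-SVP, in electronic energy, lowers the barrier, counted from the reactant at its lowest located minimum, by 1.6 kcal/mol.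

Where does the step lead? The path ends with a -2.7 kcal/mol reaction energy in electronic energy between the minima at the two ends of the path at ωB97M-V/def2-TZVP//B3LYP-D3(BJ)/def2-SVP in the gas phase. The same path has a -4.5 kcal/mol reaction energy in electronic energy between the minima at the two ends of the path at B3LYP-D3(BJ)/def2-SVP in the gas phase. The separate molecules show a -0.8 kcal/mol reaction energy in electronic energy between the separate, relaxed molecules of the two sides at ωB97M-V/def2-TZVP//B3LYP-D3(BJ)/def2-SVP in the gas phase. The blind forecast of -10.0 kcal/mol for the reaction energy in electronic energy between the separate, relaxed molecules of the two sides at ωB97M-V/def2-TZVP//B3LYP-D3(BJ)/def2-SVP in the gas phase came out 9.2 kcal/mol too low.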